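`CC(C)/[C:8](=[C:5](\C)[N-:2][N+:1]#[C:7]C)[CH3:9]`

This discussion concerns one case, and it starts from what the drawing itself offers. In the reactant, the nitrile carbon C7 carries a methyl group and is drawn with a triple bond to N1, which bears the formal positive charge; the neighbouring N2 bears the formal negative charge and is bonded to C5. C5 carries a second methyl group and a double bond to C8, and C8 in turn carries an isopropyl group and the methyl carbon C9, which holds H9. The reaction as drawn is `CC(C)/[C:8](=[C:5](\C)[N-:2][N+:1]#[C:7]C)[CH3:9]>>CC(C)[C:8](/[C:5](C)=[N:2]\[N:1]=[CH:7]\C)=[CH2:9]`.

Read across the arrow, H9-C9 breaks and H9-C7 forms, and H9 passes from C9 to C7. C9 and C7 stand at the two ends of the chain of atoms C9, C8, C5, N2, N1, C7. The bonds of that chain are redrawn as well: C9-C8 rises to a double bond, C8-C5 drops to a single bond, and C5-N2 rises to a double bond. N1-C7, drawn triple in the reactant, is drawn double in the product, and the formal charges on N1 and N2 are gone. The methyl groups on C7 and C5 take no part in the bonds that the drawing changes, and neither does the isopropyl group on C8. As drawn, from left to right, this step is a [1,6] shift of hydrogen from a methyl group, cis to the dipole on the far carbon of the vinyl group, to the nitrile carbon of an N-vinyl nitrile imine, giving an azine. This shift is one of two rival steps of this nitrile imine, and this calculation does not show it to beat the other, ring closure to a 4H-pyrazole.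

The discussion now follows the drawn step from the reactant end onward. For the energies, unless something else is named, an energy here is an electronic energy at B3LYP-D3(BJ)/def2-SVP in the gas phase and a barrier is counted from the minimum at the reactant end of the path. For the bonds, the charges are IAO charges and the bond orders are of Wiberg's kind, in the IAO basis. Along the path the bonds change in one stage.

Where on that path does the transition state lie? The transition state lies at 49% of the stretch of the path in which the bonds change. How high does it stand? The calculation finds a barrier of 18.9 kcal/mol in electronic energy above the minimum at the reactant end of the path at B3LYP-D3(BJ)/def2-SVP in the gas phase. Beside it stands a barrier of 22.0 kcal/mol in electronic energy above the minimum at the reactant end of the path at ωB97M-V/def2-TZVP//B3LYP-D3(BJ)/def2-SVP in the gas phase. How far have the bond changes come at the transition state? Judged by how far the bond changes have come at the transition state, 45% on average (under 40% early, over 60% late), the transition state is central; the per cent of the stretch says where it lies on the way, which is another measure.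

The atom to watch is H9, between C9 and C7. There, the point at 51% of the stretch of the path in which the bonds change has an electronic energy at B3LYP-D3(BJ)/def2-SVP in the gas phase of 18.7 kcal/mol above the minimum at the reactant end of the path, with 1.35 Å for H9-C7 (bond order 0.47), 1.38 Å for H9-C9 (0.45). Return then to H9 and its two neighbours: the point at 93% of that stretch has an energy of 3.8 kcal/mol, with 1.10 Å for H9-C7 (bond order 0.86), 1.98 Å for H9-C9 (0.05). From the point at 93% of that stretch the energy has 27.8 kcal/mol yet to fall to the minimum at the product end of the path. For the whole step, the calculation gives a reaction energy that comes to -24.0 kcal/mol in electronic energy between the minima at the two ends of the path at B3LYP-D3(BJ)/def2-SVP in the gas phase.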